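All four paths start from the same two molecules, the dipole `C/[CH:8]=[N+:2](/C)[O-:6]` and the alkene `CC(C)/[CH:3]=[CH:5]\C`. In the dipole, three atoms in a row do the work: C8 carries a methyl group and a double bond to N2, N2 carries another methyl group and the formal plus charge, and O6 at the other end carries the formal minus charge. In the alkene, C3 carries an isopropyl group, C5 carries a methyl group, and a double bond joins the two. On every path, C8 and O6 each take a new bond to one carbon of the alkene. C3-C5 drops to a single bond, and C8-N2 drops to a single bond. The product each time is a five-membered ring with nitrogen and oxygen next to each other.

The fork lies in how the atoms pair up. In one pairing, C8-C5 forms and O6-C3 forms, which puts the methyl-bearing carbon of the alkene on carbon. The exo form of this pairing is `C/[CH:8]=[N+:2](/C)[O-:6].CC(C)/[CH:3]=[CH:5]\C>>CC(C)[C@H:3]1[O:6][N:2](C)[C@@H:8](C)[C@H:5]1C`. In the other pairing, C8-C3 forms and O6-C5 forms, which puts the methyl-bearing carbon on oxygen, and its exo form is `C/[CH:8]=[N+:2](/C)[O-:6].CC(C)/[CH:3]=[CH:5]\C>>CC(C)[C@@H:3]1[C@H:8](C)[N:2](C)[O:6][C@@H:5]1C`. Each pairing also has an endo form, with the same bonds and a different name. That makes four paths and four ring products: exo at carbon gives `CC(C)[C@H]1ON(C)[C@@H](C)[C@H]1C`, endo at oxygen gives `CC(C)[C@@H]1[C@H](C)ON(C)[C@H]1C`, endo at carbon gives `CC(C)[C@H]1ON(C)[C@H](C)[C@H]1C`, and exo at oxygen gives `CC(C)[C@H]1[C@@H](C)ON(C)[C@H]1C`.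

Anyone planning to make this ring has three questions. How far have the new bonds come at each transition state? How high is each barrier? And how do the four products compare in energy?

For the bond changes, bond orders are Wiberg bond orders in the IAO basis, at B3LYP-D3(BJ)/def2-SVP. Take the exo methyl-bearing carbon at carbon path to begin with. The optimised structure has C8-C5 at 2.17 Å and O6-C3 at 2.16 Å at the transition state of the exo methyl-bearing carbon at carbon path, along with a synchronicity of 0.93 at the transition state of the exo methyl-bearing carbon at carbon path. On average the two forming bonds stand at 39% of their change in bond order at the transition state of the exo methyl-bearing carbon at carbon path. Now the energy comes in, and the setting, unless another is named: electronic energy, ωB97M-V/def2-TZVP//B3LYP-D3(BJ)/def2-SVP, the gas phase, with a barrier measured from the separated molecules. This path has a barrier on the exo methyl-bearing carbon at carbon path of 16.7 kcal/mol in electronic energy above the separated molecules at ωB97M-V/def2-TZVP//B3LYP-D3(BJ)/def2-SVP in the gas phase.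

The endo methyl-bearing carbon at oxygen path uses the other pairing. Its saddle point shows C8-C3 at 2.19 Å and O6-C5 at 2.10 Å at the transition state of the endo methyl-bearing carbon at oxygen path, along with a synchronicity of 0.95 at the transition state of the endo methyl-bearing carbon at oxygen path. On average the two forming bonds stand at 39% of their change in bond order at the transition state of the endo methyl-bearing carbon at oxygen path. The calculation assigns this path a barrier on the endo methyl-bearing carbon at oxygen path of 18.2 kcal/mol in electronic energy above the separated molecules at ωB97M-V/def2-TZVP//B3LYP-D3(BJ)/def2-SVP in the gas phase.

Back on the first pairing, the endo methyl-bearing carbon at carbon path has C8-C5 at 2.14 Å and O6-C3 at 2.17 Å at the transition state of the endo methyl-bearing carbon at carbon path, along with a synchronicity of 0.91 at the transition state of the endo methyl-bearing carbon at carbon path. On average the two forming bonds stand at 39% of their change in bond order at the transition state of the endo methyl-bearing carbon at carbon path. Its energy comes out as a barrier on the endo methyl-bearing carbon at carbon path of 17.8 kcal/mol in electronic energy above the separated molecules at ωB97M-V/def2-TZVP//B3LYP-D3(BJ)/def2-SVP in the gas phase.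

That leaves the exo methyl-bearing carbon at oxygen path, with C8-C3 at 2.21 Å and O6-C5 at 2.12 Å at the transition state of the exo methyl-bearing carbon at oxygen path and a synchronicity of 0.96 at the transition state of the exo methyl-bearing carbon at oxygen path. On average the two forming bonds stand at 39% of their change in bond order at the transition state of the exo methyl-bearing carbon at oxygen path. Of its two new bonds, C8-C3 and O6-C5 are about equally far along at the transition state of the exo methyl-bearing carbon at oxygen path. This path shows a barrier on the exo methyl-bearing carbon at oxygen path of 16.9 kcal/mol in electronic energy above the separated molecules at ωB97M-V/def2-TZVP//B3LYP-D3(BJ)/def2-SVP in the gas phase.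

Now set the paths side by side, beginning with the two exo forms. The barrier in electronic energy above the separated molecules at ωB97M-V/def2-TZVP//B3LYP-D3(BJ)/def2-SVP in the gas phase of the exo methyl-bearing carbon at carbon path and that of the exo methyl-bearing carbon at oxygen path lie 0.2 kcal/mol apart, which counts as about the same. For these two, the exo methyl-bearing carbon at carbon path and the exo methyl-bearing carbon at oxygen path lie too close to name a winner. Turning to the endo form of the same pairing, going from the endo methyl-bearing carbon at carbon path to the exo methyl-bearing carbon at carbon path lowers the barrier in electronic energy above the separated molecules at ωB97M-V/def2-TZVP//B3LYP-D3(BJ)/def2-SVP in the gas phase by 1.1 kcal/mol, from 17.8 kcal/mol to 16.7 kcal/mol. With the endo form of the other pairing, going from the endo methyl-bearing carbon at oxygen path to the exo methyl-bearing carbon at carbon path lowers the barrier in electronic energy above the separated molecules at ωB97M-V/def2-TZVP//B3LYP-D3(BJ)/def2-SVP in the gas phase by 1.5 kcal/mol, from 18.2 kcal/mol to 16.7 kcal/mol. Two more pairs remain to be read. The barrier in electronic energy above the separated molecules at ωB97M-V/def2-TZVP//B3LYP-D3(BJ)/def2-SVP in the gas phase on the exo methyl-bearing carbon at oxygen path, 16.9 kcal/mol, and that on the endo methyl-bearing carbon at carbon path, 17.8 kcal/mol, are about the same. Between the two endo forms, the barrier in electronic energy above the separated molecules at ωB97M-V/def2-TZVP//B3LYP-D3(BJ)/def2-SVP in the gas phase on the endo methyl-bearing carbon at carbon path, 17.8 kcal/mol, and that on the endo methyl-bearing carbon at oxygen path, 18.2 kcal/mol, are about the same. Across all four, the calculation has a range of 1.5 kcal/mol between the lowest and the highest value of the barrier in electronic energy above the separated molecules at ωB97M-V/def2-TZVP//B3LYP-D3(BJ)/def2-SVP in the gas phase in the series.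

Where on the road from the starting molecules to the ring do these saddle points stand? The transition state is early in all four paths.

That leaves the products themselves, and the third question gets its answer in rising order of the reaction energy in electronic energy between the separate, relaxed molecules of the two sides at ωB97M-V/def2-TZVP//B3LYP-D3(BJ)/def2-SVP in the gas phase: the endo methyl-bearing carbon at carbon path, -33.8 kcal/mol; the exo methyl-bearing carbon at carbon path, -32.6 kcal/mol; the exo methyl-bearing carbon at oxygen path, -30.2 kcal/mol, and the endo methyl-bearing carbon at oxygen path, -30.0 kcal/mol, about the same.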